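`[CH2:4]=[S+:2][O-:6].C/[CH:5]=[CH:3]\CO`

What happens to this ring closure when the hydroxymethyl group on C3 is replaced by a 4-pyridyl group?

Let's begin with what stays the same. Both reactions use the partner `[CH2:4]=[S+:2][O-:6]`, with C4 at one end, S2 in the middle and O6 at the other end. Both alkenes carry a methyl group on C5. The hydroxymethyl reaction is drawn as `[CH2:4]=[S+:2][O-:6].C/[CH:5]=[CH:3]\CO>>C[C@H:5]1[CH2:4][S:2][O:6][C@H:3]1CO`, and the 4-pyridyl reaction as `[CH2:4]=[S+:2][O-:6].C/[CH:5]=[CH:3]\c1ccncc1>>C[C@H:5]1[CH2:4][S:2][O:6][C@H:3]1c1ccncc1`. In each, two bonds form, C4-C5 and O6-C3. C5-C3 drops to a single bond, and C4-S2 drops to a single bond. The reacting atoms form a ring of five atoms at the transition state, and that arrangement is exo in each member.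

The one change sits directly on C3, an atom that gains a bond. Its neighbour C5 gains the other new bond. That leaves three things to ask. How high is the barrier in each member? What do the two transition states look like? Where does each step end?

Take the barrier now. What follows is electronic energy at ωB97M-V/def2-TZVP on geometries from B3LYP-D3(BJ)/def2-SVP in the gas phase, with each barrier counted from the separated molecules, wherever nothing else is named. In the calculation, from the hydroxymethyl member to the 4-pyridyl member the barrier in electronic energy above the separated molecules at ωB97M-V/def2-TZVP//B3LYP-D3(BJ)/def2-SVP in the gas phase goes up by 6.5 kcal/mol, from 15.2 kcal/mol to 21.7 kcal/mol.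

Next come the transition states, and a word on the terms used for them: the charges are IAO charges and the bond orders are of Wiberg's kind, in the IAO basis, at B3LYP-D3(BJ)/def2-SVP. Where on the path does each one stand? The transition state is early in both members.

The group was changed on C3. The natural bond to look at is O6-C3, and then C4-C5. How long is each bond, and what charges sit on the carbon atoms? The two members are about the same in the C4-C5 distance, the O6-C3 distance, the charge on C4, the charge on C5 and the charge on C3, all at the transition state.

Which of the two new bonds has come further in the 4-pyridyl member? In the optimised structure, C4-C5 is further along than O6-C3 at the transition state of the 4-pyridyl member.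

O6 is the atom that bonds to C3. What charge does it carry in each member? The charge on O6 at the transition state of the 4-pyridyl member, -0.72 e, is more positive than that at the transition state of the hydroxymethyl member, -0.75 e.

Now the end of the step. Each product has a five-membered ring of C3, C5, C4, S2 and O6: `C[C@H]1CSO[C@H]1CO` from the hydroxymethyl reaction and `C[C@H]1CSO[C@H]1c1ccncc1` from the 4-pyridyl reaction. For these two products, the reaction energy in electronic energy between the separate, relaxed molecules of the two sides at ωB97M-V/def2-TZVP//B3LYP-D3(BJ)/def2-SVP in the gas phase for the hydroxymethyl member, -41.1 kcal/mol, is lower than that for the 4-pyridyl member, -36.5 kcal/mol.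

A second comparison of the two barriers closes the answer: the barrier in electronic energy above the separated molecules at B3LYP-D3(BJ)/def2-SVP in the gas phase for the 4-pyridyl member, 10.2 kcal/mol, is higher than that for the hydroxymethyl member, 4.0 kcal/mol.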